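What changes in this ring closure when the group beside the alkyne is swapped?

One position varies: the group on the methylene carbon next to the alkyne. Four groups are tried there, namely 2-pyridyl, dimethylcarbamoyl, 3-pyridyl and ethoxycarbonyl. Let us begin with the 2-pyridyl member as drawn: `[CH2:4]=[S+:8][O-:9].c1ccc(C[C:6]#[CH:2])nc1>>c1ccc(C[C:6]2=[CH:2][O:9][S:8][CH2:4]2)nc1`.

Everything around the varied group is shared, and the labels are the same in all four members. The partner `[CH2:4]=[S+:8][O-:9]` has C4 doubly bonded to a positively charged S8, and S8 bears a negatively charged O9. The alkyne `[CH:2]#[C:6]Cc1ccccn1` has its hydrogen on C2, while C6 carries the methylene carbon. Two bonds form, C4-C6 and O9-C2. C4-S8 drops to a single bond. C6-C2 is drawn triple in the alkyne and double in the product. Now read the product `[CH:2]1=[C:6](Cc2ccccn2)[CH2:4][S:8][O:9]1` around its ring: C6 is double-bonded to C2, C2 is joined to O9, O9 to S8, S8 to C4, and C4 back to C6. That is a ring of five atoms, and the formal charges of the partner are gone from it. At the transition state of each member the reacting atoms likewise form a ring of five atoms.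

Now for what differs. The other alkynes are `[CH:2]#[C:6]CC(=O)N(C)C`, `[CH:2]#[C:6]Cc1cccnc1` and `[CH:2]#[C:6]CC(=O)OCC`. In every case the varied group stands outside the new ring, and the methylene carbon lies between it and C6. The members fall into two pairs as drawn. In the two pyridyl members, the methylene carbon is joined to a carbon of a six-membered ring that contains one nitrogen. In the 2-pyridyl member that nitrogen is bonded directly to the ring carbon bearing the methylene, and in the 3-pyridyl member one ring carbon stands between them. In the other pair, the methylene carbon is joined to a carbonyl carbon. That carbonyl carbon bears a nitrogen with two methyl groups in the dimethylcarbamoyl member, and an oxygen with an ethyl group in the ethoxycarbonyl member.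

That gives us two questions. How high is the barrier in each member, and what else changes from member to member?

A word on the energies: the setting, unless another is named: electronic energy, ωB97M-V/def2-TZVP//B3LYP-D3(BJ)/def2-SVP, the gas phase, with a barrier measured from the separated molecules. Set a pyridyl member beside a member of the other pair, and the barrier in electronic energy above the separated molecules at ωB97M-V/def2-TZVP//B3LYP-D3(BJ)/def2-SVP in the gas phase for the 2-pyridyl member, 22.9 kcal/mol, is higher than that for the dimethylcarbamoyl member, 21.7 kcal/mol. The remaining two make a second such pairing, where the barrier in electronic energy above the separated molecules at ωB97M-V/def2-TZVP//B3LYP-D3(BJ)/def2-SVP in the gas phase for the 3-pyridyl member, 22.6 kcal/mol, and that for the ethoxycarbonyl member, 21.7 kcal/mol, are about the same. Over all four, the calculation finds a range of 1.2 kcal/mol between the lowest and the highest value of the barrier in electronic energy above the separated molecules at ωB97M-V/def2-TZVP//B3LYP-D3(BJ)/def2-SVP in the gas phase in the series.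

Take the reaction energy next, going through the members in the order used so far. The closing of the ring comes with a reaction energy of -51.5 kcal/mol in electronic energy between the separate, relaxed molecules of the two sides at ωB97M-V/def2-TZVP//B3LYP-D3(BJ)/def2-SVP in the gas phase for the 2-pyridyl member. Next stands a reaction energy of -52.3 kcal/mol in electronic energy between the separate, relaxed molecules of the two sides at ωB97M-V/def2-TZVP//B3LYP-D3(BJ)/def2-SVP in the gas phase for the dimethylcarbamoyl member. Then comes a reaction energy of -52.4 kcal/mol in electronic energy between the separate, relaxed molecules of the two sides at ωB97M-V/def2-TZVP//B3LYP-D3(BJ)/def2-SVP in the gas phase for the 3-pyridyl member. The list is completed by a reaction energy of -53.3 kcal/mol in electronic energy between the separate, relaxed molecules of the two sides at ωB97M-V/def2-TZVP//B3LYP-D3(BJ)/def2-SVP in the gas phase for the ethoxycarbonyl member.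

From here on we look at the saddle point itself, and two of its measures need a definition: the bond orders are of Wiberg's kind, in the IAO basis and the charges are IAO charges, at B3LYP-D3(BJ)/def2-SVP. Where on the path does it stand? The transition state is early in all four members.

What separates the reacting atoms there? The optimised structures show lengths of 2.16 Å for C4-C6 and 2.21 Å for O9-C2 at the transition state of the 2-pyridyl member, and also lengths of 2.20 Å for C4-C6 and 2.15 Å for O9-C2 at the transition state of the dimethylcarbamoyl member. The other two members have lengths of 2.17 Å for C4-C6 and 2.20 Å for O9-C2 at the transition state of the 3-pyridyl member, and lengths of 2.19 Å for C4-C6 and 2.18 Å for O9-C2 at the transition state of the ethoxycarbonyl member.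

How far has each new bond come in its bond order? For one pyridyl member, C4-C6 stands at 37% of its change in bond order at the transition state of the 2-pyridyl member, and O9-C2 stands at 27% of its change in bond order. For the other, C4-C6 stands at 36% of its change in bond order at the transition state of the 3-pyridyl member, and O9-C2 stands at 27% of its change in bond order. Turning to the carbonyl pair, C4-C6 stands at 35% of its change in bond order at the transition state of the dimethylcarbamoyl member, and O9-C2 stands at 28% of its change in bond order. Its partner has the values where C4-C6 stands at 36% of its change in bond order at the transition state of the ethoxycarbonyl member, and O9-C2 stands at 28% of its change in bond order.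

One atom remains to look at: C2, the alkyne carbon that receives the new bond to O9. What charge does it carry from member to member? The saddle points have C2 with a charge of -0.14 e at the transition state of the 2-pyridyl member, C2 with a charge of -0.14 e at the transition state of the dimethylcarbamoyl member and C2 with a charge of -0.14 e at the transition state of the 3-pyridyl member. Beside these stands C2 with a charge of -0.13 e at the transition state of the ethoxycarbonyl member.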